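Question: in the step `COC(OC)[C@@H]1C[C@H:4]2[CH:2]=[N:5][C@@H:9]1[N:6]=[N:8]2>>COC(OC)[C@@H]1C[CH:4]=[CH:2][N:5]=[CH:9]1.[N:8]#[N:6]`, which bonds change, what barrier does the calculation give for it, and what does that barrier say of a next step of the same class? C4-N8 and N6-C9 have to break. As drawn, from left to right, this step is a retro-Diels-Alder loss of dinitrogen from the bicyclic adduct of an azine and an alkene. The reactant has two bridgehead carbons, C4 and C9, each bearing one hydrogen and joined by three bridges of two atoms each. One bridge is C2 and N5, joined by a double bond, with C2 on C4 and N5 on C9. The second is N8 and N6, also joined by a double bond, with N8 on C4 and N6 on C9. The third is a methylene carbon on C4 and a ring carbon on C9; that ring carbon bears one hydrogen and a dimethoxymethyl group. The N8-N6 bridge departs as dinitrogen, and N8-N6 rises from a double to a triple bond. In the six-membered ring that remains, C4-C2 rises to a double bond, C9-N5 rises to a double bond, and N5-C2 drops to a single bond. Each of C4 and C9 now bears a double bond in place of its bond to the departed bridge. Both barriers are electronic energies in the gas phase, counted from the reactant at its lowest located minimum, on geometries from B3LYP-D3(BJ)/def2-SVP. From B3LYP/def2-SVP to B3LYP-D3(BJ)/def2-SVP this step's barrier goes from 7.5 kcal/mol to 7.7 kcal/mol: by +0.2 kcal/mol. Over 376 steps of the class, computed alike, that change has a median of +0.3 kcal/mol; its middle eight tenths run from +0.1 kcal/mol to +0.6 kcal/mol: this step lies inside that span. The class's median move is small, +0.3 kcal/mol, so it is the allowance that counts; take the barrier at B3LYP/def2-SVP of a next step computed alike and add the median of its class; the barrier at B3LYP-D3(BJ)/def2-SVP should lie within 0.3 kcal/mol of that: of the steps counted, eight of ten or more bear that out. Left as it stands, this step's 7.5 kcal/mol at B3LYP/def2-SVP lies 0.2 kcal/mol from its barrier at B3LYP-D3(BJ)/def2-SVP; once the median is added the distance is 0.1 kcal/mol (the sum: 7.8 kcal/mol): within the allowance. None of the 376 steps counted is this step.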